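I start with the ring of atoms in which the bonds change. The step as drawn is `C[N:4]=[N+:9]=[N-:1].COC(=O)C[C:2]#[C:7]C>>COC(=O)C[c:2]1[n:4](C)[n:9][n:1][c:7]1C`. The step drawn here, read from left to right, is a 1,3-dipolar cycloaddition of an azide to an alkyne. At the saddle point the reacting atoms form a ring of five atoms: N4, N9, N1, C7 and C2. I read the ends next. N4 carries a methyl group. N9 carries the positive formal charge, and N1 the negative one. C2 carries the methylene group that leads to the ester group, and C7 carries a methyl group. I commit to the connections: N4-C2 forms, and N1-C7 forms. In the drawn product, N4 stays bonded to N9, and N9 stays bonded to N1.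

Now the level. The saddle point and the minima on both sides were optimised at B3LYP-D3(BJ)/def2-SVP. Every other level here is a single point on those geometries. Two questions are open. How high is the barrier at the level of the geometry? How far does the number differ at each other level, and in which direction?

Energies are given in electronic energy at B3LYP-D3(BJ)/def2-SVP in the gas phase and a barrier is counted from the separated molecules, unless something else is named. I begin at home. For this step the calculation gives a barrier of 12.8 kcal/mol above the separated molecules, in electronic energy at B3LYP-D3(BJ)/def2-SVP in the gas phase. I note the energy of the whole step beside it: a -76.1 kcal/mol reaction energy between the separate, relaxed molecules of the two sides, in electronic energy at B3LYP-D3(BJ)/def2-SVP in the gas phase.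

I turn to the level that shares this basis set and has another functional. On those geometries I find a barrier of 17.3 kcal/mol above the separated molecules, in electronic energy at ωB97X-D/def2-SVP//B3LYP-D3(BJ)/def2-SVP in the gas phase. The two sides stand apart by a -82.8 kcal/mol reaction energy between the separate, relaxed molecules of the two sides, in electronic energy at ωB97X-D/def2-SVP//B3LYP-D3(BJ)/def2-SVP in the gas phase. I put the shift down straight away. With B3LYP-D3(BJ)/def2-SVP as the reference, ωB97X-D/def2-SVP//B3LYP-D3(BJ)/def2-SVP gives a barrier, counted from the separated molecules, that is 4.5 kcal/mol higher, in electronic energy in the gas phase.

Now the functional stays and the basis set changes. On the same geometries I write down a barrier of 21.9 kcal/mol above the separated molecules, in electronic energy at ωB97X-D/def2-TZVP//B3LYP-D3(BJ)/def2-SVP in the gas phase. For the two sides I note a -74.7 kcal/mol reaction energy between the separate, relaxed molecules of the two sides, in electronic energy at ωB97X-D/def2-TZVP//B3LYP-D3(BJ)/def2-SVP in the gas phase. Again the shift comes next. With B3LYP-D3(BJ)/def2-SVP as the reference, ωB97X-D/def2-TZVP//B3LYP-D3(BJ)/def2-SVP gives a barrier, counted from the separated molecules, that is 9.1 kcal/mol higher, in electronic energy in the gas phase.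

One level remains, and it has a basis set of its own. On the same geometries I find a barrier of 19.3 kcal/mol above the separated molecules, in electronic energy at B3LYP/6-31G(d)//B3LYP-D3(BJ)/def2-SVP in the gas phase. The step as a whole comes out as a -69.5 kcal/mol reaction energy between the separate, relaxed molecules of the two sides, in electronic energy at B3LYP/6-31G(d)//B3LYP-D3(BJ)/def2-SVP in the gas phase. That leaves the last shift to record. With B3LYP-D3(BJ)/def2-SVP as the reference, B3LYP/6-31G(d)//B3LYP-D3(BJ)/def2-SVP gives a barrier, counted from the separated molecules, that is 6.5 kcal/mol higher, in electronic energy in the gas phase.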